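`CC(C)(C)[C:11]1=[CH:9][CH2:10][CH:2]=[CH:1][CH2:4]1>>CC(C)(C)[c:11]1[cH:9][cH:10][cH:2][cH:1][cH:4]1.[H][H]`

`F[C:11]1=[CH:9][CH2:10][CH:2]=[CH:1][CH2:4]1>>F[c:11]1[cH:9][cH:10][cH:2][cH:1][cH:4]1.[H][H]`

Each of the two reactions drawn here, read from left to right, is a loss of dihydrogen from a cyclohexa-1,4-diene to an arene.

In both reactions a six-membered carbon ring stays whole, and the atom labels run round it in the same sequence. As drawn, the reactant of each member has its double bonds at C9-C11 and C1-C2. Two methylene carbons, C10 and C4, separate these bonds and stand opposite each other in the ring. C10 carries H10 and C4 carries H4. The bonds C10-H10 and C4-H4 break, and the bond H10-H4 forms, so a hydrogen leaves each methylene carbon and the two depart as one molecule of dihydrogen. The second hydrogen on each of these carbons stays in place.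

The one group that is changed sits on C11: a tert-butyl group in the tert-butyl member and a fluorine atom in the fluoro member. C11 bears no hydrogen and belongs to none of the three bonds that form or break. It is bonded directly to C4, and C9 stands between it and C10.

The group stays on C11 in the product ring, where C9, C10, C2, C1 and C4 each carry one hydrogen. The tert-butyl member gives tert-butylbenzene and the fluoro member gives fluorobenzene, each with dihydrogen.

For either member a barrier is the height above the reactant at its lowest located minimum; every barrier below is computed at B3LYP-D3(BJ)/def2-SVP in the gas phase; both kinds of energy are asked on one set of geometries, optimised at B3LYP-D3(BJ)/def2-SVP, with the harmonic frequencies from there; two barriers that lie 1.0 kcal/mol or less apart count as too close to call; the zero-point-corrected energy is the electronic energy plus the zero-point energy of the harmonic vibrations.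

In electronic energy, the tert-butyl member has a barrier of 45.0 kcal/mol and the fluoro member one of 50.2 kcal/mol: the two lie 5.2 kcal/mol apart, and the tert-butyl member has the lower barrier.

The barriers in the zero-point-corrected energy are 40.4 kcal/mol for the tert-butyl member and 45.5 kcal/mol for the fluoro member; between the two lies a gap of 5.1 kcal/mol, the tert-butyl member being the lower.

The barriers move by -4.6 kcal/mol for the tert-butyl member and by -4.7 kcal/mol for the fluoro member between electronic energy and the zero-point-corrected energy; the gap between the two, counted as the fluoro member's barrier less the tert-butyl member's, changes from +5.2 kcal/mol to +5.1 kcal/mol, by 0.1 kcal/mol.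

Across 107 counted pairs of 71 reactions in this class, the same change of the kind of energy moves a barrier by 4.7 kcal/mol in the median and a pair's gap by 0.1 kcal/mol, sizes without sign; eight of ten gaps move by 0.2 kcal/mol or less; among the 45 pairs with a called gap in electronic energy the order is the same in the zero-point-corrected energy for 44, the other way round for none and too close to call for 1; this pair is one of those counted.

If a further pair of this class is in question, the gap in the zero-point-corrected energy is estimated as the gap in electronic energy, plus or minus 0.2 kcal/mol in eight cases of ten; the barriers themselves move at least twice as far: 4.7 kcal/mol in the median against 0.1 kcal/mol; what is counted is how the change of the kind of energy carries through a pair, not the error of the harmonic treatment.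

The gap of this pair moves by 0.1 kcal/mol, which lies within the 0.2 kcal/mol of eight in ten; the tert-butyl member has the lower barrier in electronic energy and in the zero-point-corrected energy alike: the order holds.

How often such an estimate holds was counted on some computed cases of the class; for further cases it may hold less often.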